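`c1(S(=O)([N:7]2[CH2:8][CH2:6][N:4]([CH2:1][CH2:3]2)[C:2](=O)[C:5](C)(c2ccccc2)C)=O)cc(cc(c1)Cl)Cl`

The part that moves is the six-membered ring C6-C8-N7-C3-C1-N4 of this molecule: `c1(S(=O)([N:7]2[CH2:8][CH2:6][N:4]([CH2:1][CH2:3]2)[C:2](=O)[C:5](C)(c2ccccc2)C)=O)cc(cc(c1)Cl)Cl`. The motion is a piperazine ring leaving its chair. In the drawing, N4 carries the carbonyl carbon C2, which leads to the quaternary carbon C5 with its two methyl groups and phenyl ring, while N7 carries a sulfonyl group bearing a dichlorophenyl ring. Both geometries and energies rest on OrbMol v2, which is a neural network potential.

The forecaster began with the ring nitrogens, reasoning that N4 was held almost flat by its amide carbonyl at C2 and that N7, under the aryl sulfonyl group, was only mildly pyramidal. Such flattened centres each had one fewer hydrogen to eclipse and a softer torsional profile, which suggested a barrier and a twist-boat energy a little below those of a plain carbocycle of the same ring size. Against that, the forecaster noted that the passage had to push the torsions about C1-C3 or C6-C8 toward eclipsing, that these ethylene bridges remained stiff, and that the amide's wish to stay planar was likely to pile strain on one bridge. The quaternary carbon C5 was judged to press on C1 and C6 in the chair as well, and twisting was thought to relieve this a little, to the modest benefit of the end state. The sulfonyl group at N7 was taken to lose little in the twist-boat, its oxygens avoiding the hydrogens on C3 and C8, while the dichlorophenyl ring was treated as a remote spectator. On these grounds the forecaster settled on a twist-boat moderately above the chair and a barrier just under that of a carbocycle.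

The potential imitates ωB97M-V in def2-TZVPD. The two minima are a chair and a twist-boat. The zero is the starting form, in gas-phase electronic energy. The ring makes a climb of 9.7 kcal/mol to the saddle point. The path was followed from one initial conformer. For the barrier the forecast was 9.5 kcal/mol, 0.2 kcal/mol too low. The end lies 4.1 kcal/mol above the start. The twist-boat faces 5.6 kcal/mol for the reverse step. For end minus start the guess stood at 4.5 kcal/mol, 0.4 kcal/mol too high. Two geometric readings describe the path. The ring's puckering amplitude is 0.56 Å in the chair, 0.59 Å at the saddle and 0.75 Å in the twist-boat. At the transition state the departure from flat about C2-N4 comes to about 0°. The step ends short of the opposite chair, which was not calculated.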